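The step is drawn as `COC(=O)C[N+:7](=[CH2:6])[O-:9].C[C:5]1=[C:1](C)C(=O)OC1=O>>COC(=O)C[N:7]1[CH2:6][C@@:5]2(C)C(=O)OC(=O)[C@@:1]2(C)[O:9]1`. On the left, C6 is a methylene end, doubly bonded to N7, which carries a formal positive charge. N7 also holds O9, with a formal negative charge, and a methylene group bearing the methyl ester group. In the second reactant, C5 and C1 are joined by a double bond inside a ring of five atoms, and each of them carries a methyl group and a ring carbonyl group; the two carbonyl carbons are linked through the ring oxygen. The product shows C6-C5 and O9-C1 as new bonds, so two bonds form, and a new ring of five atoms, made up of N7, C6, C5, C1 and O9, shares C5-C1 with the original ring. C6-N7 drops to a single bond, and C5-C1 drops to a single bond. As drawn, from left to right, this step is a 1,3-dipolar cycloaddition of a nitrone to an alkene.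

The saddle point and the minima on both sides were optimised at B3LYP-D3(BJ)/def2-SVP, and every other level is a single point on those geometries. At the saddle point the reacting atoms form a ring of five atoms. The calculation finds the exo shape, with the rest of the alkene's ring, the ring that holds C5 and C1, pointing away from the dipole's middle atom, N7. How high is the barrier at the geometry's own level? What does each other level make of this one saddle point?

The level is B3LYP-D3(BJ)/def2-SVP in the gas phase, the energies are given in electronic energy and a barrier is counted from the separated molecules, unless something else is named. Beginning with the shifts, going from B3LYP-D3(BJ)/def2-SVP to ωB97X-D/def2-SVP//B3LYP-D3(BJ)/def2-SVP, in electronic energy in the gas phase, raises the barrier, counted from the separated molecules, by 2.0 kcal/mol. With another functional and another basis set, going from B3LYP-D3(BJ)/def2-SVP to M06-2X/6-31G(d)//B3LYP-D3(BJ)/def2-SVP, in electronic energy in the gas phase, raises the barrier, counted from the separated molecules, by 2.1 kcal/mol. The two remaining levels share one basis set. For the first of these, going from B3LYP-D3(BJ)/def2-SVP to PBE0-D3(BJ)/def2-TZVP//B3LYP-D3(BJ)/def2-SVP, in electronic energy in the gas phase, raises the barrier, counted from the separated molecules, by 6.0 kcal/mol. For the second, going from B3LYP-D3(BJ)/def2-SVP to ωB97M-V/def2-TZVP//B3LYP-D3(BJ)/def2-SVP, in electronic energy in the gas phase, raises the barrier, counted from the separated molecules, by 7.3 kcal/mol.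

Now the barriers themselves, in the same order of levels. The geometry's own level has a 4.5 kcal/mol barrier above the separated molecules, in electronic energy at B3LYP-D3(BJ)/def2-SVP in the gas phase. The first single point gives a 6.5 kcal/mol barrier above the separated molecules, in electronic energy at ωB97X-D/def2-SVP//B3LYP-D3(BJ)/def2-SVP in the gas phase. Next stands a 6.6 kcal/mol barrier above the separated molecules, in electronic energy at M06-2X/6-31G(d)//B3LYP-D3(BJ)/def2-SVP in the gas phase. The two remaining levels give a 10.5 kcal/mol barrier above the separated molecules, in electronic energy at PBE0-D3(BJ)/def2-TZVP//B3LYP-D3(BJ)/def2-SVP in the gas phase and an 11.8 kcal/mol barrier above the separated molecules, in electronic energy at ωB97M-V/def2-TZVP//B3LYP-D3(BJ)/def2-SVP in the gas phase.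

Now the reaction energies, again level by level. The geometry's own level returns a -26.1 kcal/mol reaction energy between the separate, relaxed molecules of the two sides, in electronic energy at B3LYP-D3(BJ)/def2-SVP in the gas phase. The first two single points give a -32.8 kcal/mol reaction energy between the separate, relaxed molecules of the two sides, in electronic energy at ωB97X-D/def2-SVP//B3LYP-D3(BJ)/def2-SVP in the gas phase and a -36.0 kcal/mol reaction energy between the separate, relaxed molecules of the two sides, in electronic energy at M06-2X/6-31G(d)//B3LYP-D3(BJ)/def2-SVP in the gas phase. The remaining two give a -24.0 kcal/mol reaction energy between the separate, relaxed molecules of the two sides, in electronic energy at PBE0-D3(BJ)/def2-TZVP//B3LYP-D3(BJ)/def2-SVP in the gas phase and a -29.2 kcal/mol reaction energy between the separate, relaxed molecules of the two sides, in electronic energy at ωB97M-V/def2-TZVP//B3LYP-D3(BJ)/def2-SVP in the gas phase.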